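How high is the barrier of this step, when the same saddle point seems to carry several different numbers?

Let us begin with the drawing: `CC[N+:1](=[CH2:8])[O-:2].CC(=O)OCC[C:5]#[CH:9]>>CC[N:1]1[CH2:8][CH:9]=[C:5](CCOC(C)=O)[O:2]1`. In the first molecule, N1 carries an ethyl group and a positive charge, O2 carries a negative charge, and C8 is a bare methylene end with two hydrogens. In the second molecule, C9 is the terminal alkyne carbon with one hydrogen, while C5 carries a two-carbon chain that ends in the ester group. The new bonds are C8-C9 and O2-C5. C8-N1 drops to a single bond, and the triple bond C9-C5 drops to a double bond. The product is a ring of five atoms: N1, C8, C9, C5 and O2.

As drawn, from left to right, this step is a 1,3-dipolar cycloaddition of a nitrone to an alkyne.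

Before any calculation, what could the structures alone suggest? The forecaster reasoned that the unsubstituted C8 would be a reactive end and would lower the barrier. The forecaster judged that the ester group would be too remote to act on C5 and that the alkyne would behave like a simple alkyl-substituted one. It expected a mediocre but workable partner for the nitrone. Two new sigma bonds should replace pi bonding, and the loss of the nitrone's charge separation should add further driving force.

Now for the numbers. For everything that comes next, unless something else is named, an energy here is an electronic energy at ωB97M-V/def2-TZVP on geometries from B3LYP-D3(BJ)/def2-SVP in the gas phase and a barrier is counted from the separated molecules. On that footing, the calculation arrives at a barrier that comes to 11.5 kcal/mol in electronic energy above the separated molecules at ωB97M-V/def2-TZVP//B3LYP-D3(BJ)/def2-SVP in the gas phase. The blind forecast of 17.0 kcal/mol for the barrier in electronic energy above the separated molecules at ωB97M-V/def2-TZVP//B3LYP-D3(BJ)/def2-SVP in the gas phase lies 5.5 kcal/mol over the calculated value.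

Here is the first source of your several numbers: the starting point of the count. The two partners can also begin as the complex they form at the reactant end of the path. That second zero yields a barrier that comes to 17.5 kcal/mol in electronic energy above the complex of the two partners at ωB97M-V/def2-TZVP//B3LYP-D3(BJ)/def2-SVP in the gas phase. Next, take the gap between the two zeros directly. Counted from the complex of the two partners the barrier in electronic energy at B3LYP-D3(BJ)/def2-SVP in the gas phase is 8.6 kcal/mol higher than counted from the separated molecules. The depth of the complex is no sharp number here: in a double-zeta basis close partners borrow each other's basis functions, and that lowers both the complex and the transition state by a few kcal/mol against the separated molecules.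

The second source is the method used for the energy. Keep the geometries fixed and vary only that. Set side by side, the barrier in electronic energy above the separated molecules in the gas phase, always with the saddle point and the minima on both sides as optimised at B3LYP-D3(BJ)/def2-SVP, comes to 5.0 kcal/mol at B3LYP-D3(BJ)/def2-SVP, 4.6 kcal/mol at B3LYP-D3(BJ)/6-31G(d), 11.1 kcal/mol at B3LYP-D3(BJ)/def2-TZVP, 11.5 kcal/mol at ωB97X-D/6-311+G(d,p) and 11.5 kcal/mol at ωB97M-V/def2-TZVP. Each value can then be compared with the one from the geometries' own method. Staying with the functional, in electronic energy in the gas phase, the change from B3LYP-D3(BJ)/def2-SVP to B3LYP-D3(BJ)/6-31G(d)//B3LYP-D3(BJ)/def2-SVP moves the barrier, counted from the separated molecules, by 0.4 kcal/mol: the two values count as about the same. Another basis set gives the next case: in electronic energy in the gas phase, the change from B3LYP-D3(BJ)/def2-SVP to B3LYP-D3(BJ)/def2-TZVP//B3LYP-D3(BJ)/def2-SVP raises the barrier, counted from the separated molecules, by 6.1 kcal/mol. A new functional comes into the third comparison: in electronic energy in the gas phase, the change from B3LYP-D3(BJ)/def2-SVP to ωB97X-D/6-311+G(d,p)//B3LYP-D3(BJ)/def2-SVP raises the barrier, counted from the separated molecules, by 6.5 kcal/mol.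

Finally, where does the step lead? This step has a reaction energy that comes to -52.6 kcal/mol in electronic energy between the separate, relaxed molecules of the two sides at ωB97M-V/def2-TZVP//B3LYP-D3(BJ)/def2-SVP in the gas phase. The blind forecast of -42.0 kcal/mol for the reaction energy in electronic energy between the separate, relaxed molecules of the two sides at ωB97M-V/def2-TZVP//B3LYP-D3(BJ)/def2-SVP in the gas phase lies 10.6 kcal/mol over the calculated value. The path has a reaction energy that comes to -46.5 kcal/mol in electronic energy between the minima at the two ends of the path at ωB97M-V/def2-TZVP//B3LYP-D3(BJ)/def2-SVP in the gas phase. The geometries' own method gives a reaction energy that comes to -44.9 kcal/mol in electronic energy between the minima at the two ends of the path at B3LYP-D3(BJ)/def2-SVP in the gas phase.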